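`C/[N+:2]([CH2-:8])=[CH:3]\C#N.C[CH:4]=[CH2:9]`

One group is swapped on the alkene: the methyl on C4 of `[CH2:9]=[CH:4]C` gives way to the methylseleno group of `[CH2:9]=[CH:4][Se]C`, and everything else stays as it was. The other partner is `[CH2-:8]/[N+:2](C)=[CH:3]/C#N` in both members, with C8 and C3 on either side of N2. It adds across the double bond of the alkene. C3-C4 forms, C8-C9 forms, and C4-C9 and N2-C3 each drop to a single bond. The product, `C[C@H:4]1[CH2:9][CH2:8][N:2](C)[C@@H:3]1C#N` for the methyl member and `C[Se][C@H:4]1[CH2:9][CH2:8][N:2](C)[C@@H:3]1C#N` for the methylseleno member, is a five-membered ring holding one nitrogen. The swapped group sits directly on C4, an atom that gains a bond, and its neighbour C9 gains the other one.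

Anyone planning this reaction has three things to ask. How high is the barrier in each member? What do the two new bonds look like at the transition state with selenium on C4? Where does the step end?

Start with the energies. Energies are given in electronic energy at ωB97M-V/def2-TZVP//B3LYP-D3(BJ)/def2-SVP in the gas phase, unless something else is named, and a barrier is counted from the separated molecules. In the calculation, from the methyl member to the methylseleno member the barrier in electronic energy above the separated molecules at ωB97M-V/def2-TZVP//B3LYP-D3(BJ)/def2-SVP in the gas phase goes down by 1.5 kcal/mol, from 2.5 kcal/mol to 1.0 kcal/mol. For comparison, the barrier in electronic energy above the separated molecules at B3LYP-D3(BJ)/def2-SVP in the gas phase for the methylseleno member, -2.6 kcal/mol, is lower than that for the methyl member, -0.5 kcal/mol.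

Now the two transition states, both of exo shape. The group stands on C4. The bond to ask about next is C3-C4, the one that closes onto that atom. Measured across the pair, C3-C4 at the transition state of the methyl member, 2.49 Å, is shorter than that bond at the transition state of the methylseleno member, 2.60 Å. The other new bond is C8-C9, at the methylene end of the alkene. Here the optimised structures have it that C8-C9 at the transition state of the methyl member, 2.34 Å, is longer than that bond at the transition state of the methylseleno member, 2.28 Å.

How do the two distances compare inside each structure? In the methyl member, C8-C9 at the transition state of the methyl member, 2.34 Å, is shorter than C3-C4, 2.49 Å. In the methylseleno member, C8-C9 at the transition state of the methylseleno member, 2.28 Å, is shorter than C3-C4, 2.60 Å.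

Distances are one measure, and bond orders are another. Here the bond orders are of Wiberg's kind, in the IAO basis, at B3LYP-D3(BJ)/def2-SVP. The mean share of their change in bond order that the two forming bonds have made at the transition state of the methyl member, 27%, and that at the transition state of the methylseleno member, 25%, are about the same, and the transition state is early in both members. How evenly do the two new bonds change? On that score, the synchronicity at the transition state of the methyl member, 0.90, is larger than that at the transition state of the methylseleno member, 0.79.

Then the end of the step, with the ring closed. For the two products, the reaction energy in electronic energy between the separate, relaxed molecules of the two sides at ωB97M-V/def2-TZVP//B3LYP-D3(BJ)/def2-SVP in the gas phase for the methylseleno member, -64.0 kcal/mol, is higher than that for the methyl member, -65.2 kcal/mol.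

And the C3-C4 distance at the transition state: does it go along with the barrier in this pair?

In this pair the lower barrier in electronic energy above the separated molecules at ωB97M-V/def2-TZVP//B3LYP-D3(BJ)/def2-SVP in the gas phase goes with the longer C3-C4 distance at the transition state.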